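In `C[OH:4].[H]/N=[CH:9]/[CH:8]=C>>[H]/N=[CH:9]/[O:4]C.C=[CH2:8]`, two bonds have to be made, H4-C8 and O4-C9, and two have to be broken, O4-H4 and C9-C8. This step is classed by the bonds that change in it: a carbon-hydrogen bond forms, a carbon-oxygen bond forms, a carbon-carbon bond breaks and a hydrogen-oxygen bond breaks; the other members are steps that start from two molecules, taken from a public data set and computed anew, that share this pattern. Of a structure only the changing bonds, and which of them have an atom in common, decide on membership; 10 non-hydrogen atoms is the largest member's size. Methanol, `C[OH:4]`, supplies O4, which bears a methyl group and H4. The partner, `[H]/N=[CH:9]/[CH:8]=C`, is an open chain of one nitrogen and three carbons with two double bonds. Its nitrogen bears one hydrogen and is double-bonded to C9; C9 bears one hydrogen and is singly bonded to C8; C8 bears one hydrogen and is double-bonded to a methylene end. The reacting atoms are four, two from each molecule: O4 and H4 from methanol, C9 and C8 from the chain. At the saddle point they form a ring of four atoms, in the sequence O4, H4, C8, C9. In `[H]/N=[CH:9]/[O:4]C`, C9 now bears a methoxy group through O4, beside its hydrogen and its double bond to nitrogen. In `C=[CH2:8]`, C8 now bears the former H4 beside its own hydrogen, and it is one carbon of ethene, with the former methylene end as the other. On geometries from B3LYP-D3(BJ)/def2-SVP throughout: electronic energies in the gas phase, with barriers from the separated molecules. Between B3LYP-D3(BJ)/def2-SVP and ωB97M-V/def2-TZVP this step's barrier moves by +7.3 kcal/mol: from 74.5 kcal/mol to 81.8 kcal/mol. Eight of ten of the 69 steps of its class computed alike show a move between +6.8 kcal/mol and +10.3 kcal/mol, with a median of +8.8 kcal/mol: this step lies inside that span. The barrier at ωB97M-V/def2-TZVP of a next step computed alike is estimated by its barrier at B3LYP-D3(BJ)/def2-SVP with the class's median added, give or take 2.0 kcal/mol: in the class itself that held for eight of ten or more of the steps. Left as it stands, this step's 74.5 kcal/mol at B3LYP-D3(BJ)/def2-SVP lies 7.3 kcal/mol from its barrier at ωB97M-V/def2-TZVP; the sum with the median, 83.3 kcal/mol, is 1.5 kcal/mol off, within the allowance. This step is itself among the 69 steps counted.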